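Start with what you can read off the drawing: `CC(=O)OC[C@:2]1([O:5]C)[N:8]=[N:7]1>>CC(=O)OC[C:2][O:5]C.[N:8]#[N:7]`. Which groups sit on the reacting carbon? C2 carries a methoxy group, bonded through O5, and an acetoxymethyl group, bonded through its methylene carbon. The step drawn here, read from left to right, is a loss of dinitrogen from a diazirine to a carbene.

What stands on the left? One molecule, `C[O:5][C:2]1(COC(C)=O)[N:8]=[N:7]1`, with a three-membered ring of C2, N8 and N7. That gives C2 four bonds: one to each nitrogen, one to O5 and one to the methylene carbon. Each nitrogen carries nothing beyond its ring bonds, and C2 bears no hydrogen. The labelled reactant in the first drawing has a stereo mark at C2 only because the labels tell the two equivalent nitrogens apart; C2 is not a stereocentre.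

What stands on the right? Two molecules. One is the carbene `C[O:5][C:2]COC(C)=O`, where C2 has two bonds, to O5 and to the methylene carbon, and the stereo mark is gone. The other is dinitrogen, `[N:8]#[N:7]`. Which bonds are gone? C2-N8 and C2-N7 both break. Which bonds are new? Between atoms that were apart on the left, none appears. N8-N7 is drawn double on the left and triple on the right. No atom on either side carries a formal charge as drawn.

The comparison is of electronic energies in the gas phase; one set of geometries, optimised at B3LYP-D3(BJ)/def2-SVP, serves both levels; a reaction energy is the difference between the separate, relaxed molecules of the two sides. At B3LYP/def2-SVP this step's reaction energy is 2.6 kcal/mol; at B3LYP-D3(BJ)/def2-SVP it is 5.1 kcal/mol; that is a shift of +2.5 kcal/mol. Over 107 counted steps of this class, the shift has a median of +3.3 kcal/mol, eight of ten from +2.5 kcal/mol to +4.5 kcal/mol; this step is among those counted and lies at the lower end of that span. For a further step in this class, the class's rule gives that step's reaction energy at B3LYP-D3(BJ)/def2-SVP as the one at B3LYP/def2-SVP plus 3.3 kcal/mol, with a margin of 1.2 kcal/mol (how far that span reaches from its median); such a margin covers the move from one level to the other and says nothing of the error left at the second. For this step the rule yields 2.6 kcal/mol plus 3.3 kcal/mol, that is 5.9 kcal/mol; the value computed at B3LYP-D3(BJ)/def2-SVP is 5.1 kcal/mol, a gap of 0.8 kcal/mol, inside the margin.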